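The methyl member: `CC(C)[C:4](C)=[C:7]=O.C[CH:3]=[O:9]>>CC(C)[C@@:4]1(C)[C:7](=O)[O:9][C@H:3]1C`

The methoxymethyl member: `CC(C)[C:4](C)=[C:7]=O.COC[CH:3]=[O:9]>>COC[C@@H:3]1[C@:4](C)(C(C)C)[C:7](=O)[O:9]1`

The two reactions shown share their class: either one, taken from left to right as drawn, is a [2+2] cycloaddition of a ketene with a carbonyl compound to a beta-lactone.

One group is changed between the two reactions: C3 bears a methyl group in the methyl member and a methoxymethyl group in the methoxymethyl member. On the left-hand side of each stand two separate molecules. One of them, in both members, is a ketene: C4 carries a methyl and an isopropyl group and is doubly bonded to C7, which is doubly bonded to its oxygen. Beside it stands an aldehyde with C3 doubly bonded to O9, acetaldehyde in the methyl member and methoxyacetaldehyde in the methoxymethyl member. On the right-hand side of each stands one molecule with a four-membered ring of C4, C7, O9 and C3. Two bonds are there that the left-hand side lacks: C4-C3 forms, and C7-O9 forms. The double bonds are gone from two atom pairs: C4-C7 drops to a single bond, and C3-O9 drops to a single bond. The changed group stands directly on C3, an atom whose bonds change: on the left-hand side C3 is the aldehyde carbon, on the right-hand side a ring carbon joined to O9 and C4. The ether oxygen of the methoxymethyl group stands one carbon away from C3, outside the ring.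

A reaction energy is, for both members, the difference between the separate, relaxed molecules of the two sides, left-hand side subtracted from right-hand side; reaction energies are ranked with their signs, the more negative being the lower, and not ranked at 1.0 kcal/mol or less apart; neither the level nor the medium changes: each number is a reaction energy at B3LYP-D3(BJ)/def2-SVP in the gas phase; the structures of reactants and products were optimised once, at B3LYP-D3(BJ)/def2-SVP, and their harmonic frequencies come from that level too; the conditions behind a free energy are an ideal gas at 1 atm for each molecule, and 298.15 K; a product that is one molecule has less free motion than the two reactants had, and only the free energy counts that loss of entropy. The reaction energies in electronic energy are -33.8 kcal/mol (the methyl member) and -36.8 kcal/mol (the methoxymethyl member), so that the methoxymethyl member lies 3.0 kcal/mol lower. For the reaction energy in free energy the calculation returns -14.6 kcal/mol for the methyl member and -17.7 kcal/mol for the methoxymethyl member: a difference of 3.1 kcal/mol, and the methoxymethyl member lies lower. The difference, the methoxymethyl member's reaction energy less the methyl member's, is itself a reaction energy: that of a formal exchange, the methoxymethyl member's reaction run forwards and the methyl member's run backwards. As the kind of energy changes, the methyl member's reaction energy shifts by +19.2 kcal/mol, the methoxymethyl member's by +19.1 kcal/mol; the difference between the two changes by 0.1 kcal/mol, from -3.0 kcal/mol to -3.1 kcal/mol. In this class, where 461 pairs of 357 reactions are counted, a pair's difference changes by a median of 0.3 kcal/mol, against 18.1 kcal/mol for a reaction energy alone, both as sizes; in eight pairs out of ten the change is 0.7 kcal/mol or less; a lower member can be named in electronic energy in 393 pairs: in free energy the same member is lower in 378, the other in none, and the call is too close in 15; this pair was itself counted. For a pair of the class that was not counted, estimate the difference in free energy by the one in electronic energy; eight times out of ten the two lie within 0.7 kcal/mol; of the 393 ranked pairs the ranking survives in 378; for a single reaction energy the median shift is 18.1 kcal/mol, two times the difference's 0.3 kcal/mol or more; whether the harmonic treatment is right in itself, these counts do not say. Held against that rule, this pair's difference changes by 0.1 kcal/mol, within the rule's 0.7 kcal/mol; the ranking is the same both times: the methoxymethyl member lies lower in electronic energy and in free energy.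

How often such an estimate holds was counted on some computed cases of the class; for further cases it may hold less often.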